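What does this step do to the ring, atom by atom, and what margin do I keep on a further step of its class?

The step as drawn is `O=[N+]([O-])c1ccc([C@@H:6]2[CH:10]=[CH:5][CH2:9][CH:8]=[CH:11]2)cc1>>O=[N+]([O-])c1ccc(-[c:6]2[cH:10][cH:5][cH:9][cH:8][cH:11]2)cc1.[H][H]`.

The step drawn here, read from left to right, is a loss of dihydrogen from a cyclohexa-1,4-diene to an arene.

Start with what sits at the two reacting carbons. C6 holds a benzene ring, the hydrogen H6 and the ring neighbours C10 and C11, each of which has one hydrogen of its own. That benzene ring bears a nitro group para to its link to C6. C9 is a methylene carbon: it holds H9, a second hydrogen, and the ring neighbours C5 and C8, each again with one hydrogen. Two carbons stand between C6 and C9 on each side of the ring, C10 and C5 on one side, C11 and C8 on the other.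

The left side is this one molecule, `O=[N+]([O-])c1ccc(C2C=CCC=C2)cc1`. The right side has two molecules. One is `O=[N+]([O-])c1ccc(-c2ccccc2)cc1`, a biphenyl with its nitro group para to the link between the rings. The other is dihydrogen, `[H][H]`.

The new bond is H6-H9, the bond of that dihydrogen. Gone are H6-C6 and C9-H9: C6 gives up its one hydrogen, and C9 gives up one of its two. On the left, C10-C5 and C8-C11 are the drawn double bonds, and C6-C10, C6-C11, C5-C9 and C9-C8 are the drawn single ones. On the right, all of these are ring bonds of one arene, drawn alike.

Electronic energies in the gas phase are used throughout; both levels are run on one set of geometries, from B3LYP-D3(BJ)/def2-SVP; each reaction energy is taken between the separate, relaxed molecules of the two sides.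

This step's reaction energy is -7.0 kcal/mol at B3LYP/def2-SVP and -5.1 kcal/mol at B3LYP-D3(BJ)/def2-SVP, a shift of +1.9 kcal/mol.

In this class, with 117 steps counted, the median shift is +1.3 kcal/mol, with eight of ten between +1.2 kcal/mol and +1.9 kcal/mol; this step, one of those counted, lies at the upper end of that span.

As to a further step of the class, the estimate of the reaction energy at B3LYP-D3(BJ)/def2-SVP is the value at B3LYP/def2-SVP plus 1.3 kcal/mol, allowing 0.6 kcal/mol (how far the span above reaches from its median); that margin is on the change of level alone.

Worked on this step, -7.0 kcal/mol plus 1.3 kcal/mol makes -5.7 kcal/mol; the value computed at B3LYP-D3(BJ)/def2-SVP is -5.1 kcal/mol; 0.6 kcal/mol apart, inside the margin.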